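In `C/[N+:8]([CH2-:9])=[CH:5]/C#N`, the two carbon ends of the three-atom unit are unlike: C9 is a bare methylene end carrying the formal negative charge, while C5 bears a cyano group; the nitrogen N8 between them carries a methyl group and the formal positive charge. In `CO[CH:7]=[CH2:4]`, C7 bears a methoxy group and C4 is an unsubstituted methylene end. The product `CO[C@H:7]1[C@@H:5](C#N)[N:8](C)[CH2:9][CH2:4]1` is a five-membered ring, so two new bonds are needed. C5-C7 forms, which places the cyano and methoxy groups on neighbouring ring carbons, and C9-C4 forms between the two methylene ends. C7-C4 and N8-C5 each drop to a single bond in the same step.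

The saddle point located for this addition has the exo shape. Its geometry, and those of the minima on both sides, were optimised once only; every other level discussed here is a single point on those structures. As to conventions, the level is B3LYP-D3(BJ)/def2-SVP in the gas phase and the energies are given in electronic energy, unless something else is named; a barrier is counted from the separated molecules.

What remains open is a matter of numbers. How high is the barrier of this step, and how does the value depend on the level named with it? What does the dispersion term contribute?

The last question comes first: at B3LYP-D3(BJ)/def2-SVP, in electronic energy, the D3(BJ) dispersion term lowers the barrier, counted from the separated molecules, by 8.5 kcal/mol. Keeping this description but changing the basis set, set against B3LYP-D3(BJ)/def2-SVP, B3LYP-D3(BJ)/def2-TZVP//B3LYP-D3(BJ)/def2-SVP raises the barrier, counted from the separated molecules, by 4.0 kcal/mol, both in electronic energy in the gas phase. Turning next to the Minnesota level, set against B3LYP-D3(BJ)/def2-SVP, M06-2X/def2-TZVP//B3LYP-D3(BJ)/def2-SVP raises the barrier, counted from the separated molecules, by 4.6 kcal/mol, both in electronic energy in the gas phase. For the third level in the triple-zeta basis, set against B3LYP-D3(BJ)/def2-SVP, PBE0-D3(BJ)/def2-TZVP//B3LYP-D3(BJ)/def2-SVP raises the barrier, counted from the separated molecules, by 1.9 kcal/mol, both in electronic energy in the gas phase. For the range-separated level, set against B3LYP-D3(BJ)/def2-SVP, ωB97X-D/def2-SVP//B3LYP-D3(BJ)/def2-SVP raises the barrier, counted from the separated molecules, by 2.3 kcal/mol, both in electronic energy in the gas phase.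

The barriers themselves can now be set side by side: keeping the structures of the saddle point and of the minima on both sides as B3LYP-D3(BJ)/def2-SVP gave them, the barrier in electronic energy above the separated molecules in the gas phase is 1.6 kcal/mol at B3LYP-D3(BJ)/def2-SVP, 10.1 kcal/mol at B3LYP/def2-SVP, 5.6 kcal/mol at B3LYP-D3(BJ)/def2-TZVP, 6.2 kcal/mol at M06-2X/def2-TZVP, 3.5 kcal/mol at PBE0-D3(BJ)/def2-TZVP and 3.8 kcal/mol at ωB97X-D/def2-SVP.

The reaction energies are a separate matter. At the geometry's own level the calculation gives a reaction energy of -53.3 kcal/mol in electronic energy between the separate, relaxed molecules of the two sides at B3LYP-D3(BJ)/def2-SVP in the gas phase. Leaving out the dispersion term yields a reaction energy of -46.4 kcal/mol in electronic energy between the separate, relaxed molecules of the two sides at B3LYP/def2-SVP//B3LYP-D3(BJ)/def2-SVP in the gas phase. The change of basis set leads to a reaction energy of -46.8 kcal/mol in electronic energy between the separate, relaxed molecules of the two sides at B3LYP-D3(BJ)/def2-TZVP//B3LYP-D3(BJ)/def2-SVP in the gas phase. Next stands a reaction energy of -55.8 kcal/mol in electronic energy between the separate, relaxed molecules of the two sides at M06-2X/def2-TZVP//B3LYP-D3(BJ)/def2-SVP in the gas phase. Then comes a reaction energy of -57.7 kcal/mol in electronic energy between the separate, relaxed molecules of the two sides at PBE0-D3(BJ)/def2-TZVP//B3LYP-D3(BJ)/def2-SVP in the gas phase. The series closes with a reaction energy of -63.2 kcal/mol in electronic energy between the separate, relaxed molecules of the two sides at ωB97X-D/def2-SVP//B3LYP-D3(BJ)/def2-SVP in the gas phase.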